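`C1CCC(/[N:4]=[CH:8]/[CH:1]=[N+:3]=[N-:5])C1`

What sits around the reacting atoms? N4 carries a cyclopentyl ring and is joined by a double bond to C8, which bears one hydrogen. C8 is bonded to C1, which also bears one hydrogen and is the carbon of a diazo group. From C1 the chain runs on through N3, with a positive formal charge, to N5, with a negative one. The step as drawn is `C1CCC(/[N:4]=[CH:8]/[CH:1]=[N+:3]=[N-:5])C1>>C1CCC([n:4]2[n:5][n:3][cH:1][cH:8]2)C1`.

As drawn, from left to right, this step is a ring closure of an alpha-diazoimine to a 1,2,3-triazole.

Which bonds change? As drawn, one bond forms, N4-N5, and none breaks. N4-C8 and C1-N3 drop to single bonds, and C8-C1 rises to a double bond. The formal charges on N3 and N5 are gone in the product, and the cyclopentyl ring stays on N4. The product contains a five-membered ring.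

What should this closure cost? The forecaster reasoned that the open chain was well placed to close. It thought that only a cheap turn about the central single bond would be needed to bring N5 to N4. The forecaster expected the main cost to be the bending of the linear diazo unit and a partial loss of its stabilisation.

And what should the step release? The forecaster reasoned that a diazo compound should be a high-energy, charge-separated species. It expected a strongly negative reaction energy since an aromatic ring of neutral atoms would replace that species.

How high is the saddle point? The level is ωB97M-V/def2-TZVP//B3LYP-D3(BJ)/def2-SVP in the gas phase and the energies are given in electronic energy, unless something else is named; a barrier is counted from the reactant at its lowest located minimum. The climb comes out as a barrier of 9.0 kcal/mol in electronic energy above the reactant at its lowest located minimum at ωB97M-V/def2-TZVP//B3LYP-D3(BJ)/def2-SVP in the gas phase. Concerning this height, the blind forecast of 14.0 kcal/mol for the barrier in electronic energy above the reactant at its lowest located minimum at ωB97M-V/def2-TZVP//B3LYP-D3(BJ)/def2-SVP in the gas phase came out 5.0 kcal/mol too high.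

Does that figure stay put from one kind of energy to the next? With the zero-point energy included, the calculation has a barrier of 9.0 kcal/mol in electronic energy with zero-point energy above the reactant at its lowest located minimum at ωB97M-V/def2-TZVP//B3LYP-D3(BJ)/def2-SVP in the gas phase. Enthalpy brings a barrier of 8.4 kcal/mol in enthalpy above the reactant at its lowest located minimum at ωB97M-V/def2-TZVP//B3LYP-D3(BJ)/def2-SVP in the gas phase.

The height that enters the rate of a step takes the heat of activation and subtracts the temperature times the entropy of activation. The harmonic treatment yields a barrier of 10.1 kcal/mol in free energy (harmonic, 1 atm) above the reactant at its lowest located minimum at ωB97M-V/def2-TZVP//B3LYP-D3(BJ)/def2-SVP in the gas phase. Treating the low modes after Grimme yields a barrier of 9.8 kcal/mol in free energy (low modes after Grimme, 1 atm) above the reactant at its lowest located minimum at ωB97M-V/def2-TZVP//B3LYP-D3(BJ)/def2-SVP in the gas phase.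

What does the standard state do? The harmonic treatment there comes to a barrier of 10.1 kcal/mol in free energy (harmonic, 1 M) above the reactant at its lowest located minimum at ωB97M-V/def2-TZVP//B3LYP-D3(BJ)/def2-SVP in the gas phase. The Grimme treatment comes to a barrier of 9.8 kcal/mol in free energy (low modes after Grimme, 1 M) above the reactant at its lowest located minimum at ωB97M-V/def2-TZVP//B3LYP-D3(BJ)/def2-SVP in the gas phase.

Where does the step lead? The path ends with a -26.7 kcal/mol reaction energy in electronic energy between the minima at the two ends of the path at ωB97M-V/def2-TZVP//B3LYP-D3(BJ)/def2-SVP in the gas phase. The geometry's own functional yields a -22.6 kcal/mol reaction energy in electronic energy between the minima at the two ends of the path at B3LYP-D3(BJ)/def2-SVP in the gas phase. Next stands a -26.6 kcal/mol reaction energy in electronic energy between the separate, relaxed molecules of the two sides at ωB97M-V/def2-TZVP//B3LYP-D3(BJ)/def2-SVP in the gas phase. The blind forecast of -42.0 kcal/mol for the reaction energy in electronic energy between the separate, relaxed molecules of the two sides at ωB97M-V/def2-TZVP//B3LYP-D3(BJ)/def2-SVP in the gas phase came out 15.4 kcal/mol too low.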